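In the reactant `COC/[CH:6]=[CH:8]/[CH2:9][O:7][C:3](N(C)C)=[CH2:4]` the carbon C3 carries three things: a dimethylamino group, the terminal methylene C4 through a double bond, and the oxygen O7. O7 is bound to the methylene carbon C9, which is joined to C8, and C8 is doubly bonded to C6 in a trans alkene. C6 bears a methoxymethyl group. The atoms C4, C3, O7, C9, C8 and C6 thus make an open chain whose two ends can meet. In the product `COC[C@H:6]([CH2:4][C:3](N(C)C)=[O:7])[CH:8]=[CH2:9]` C4-C6 forms and O7-C9 breaks. As drawn, C3-O7 rises to a double bond and C4-C3 drops to a single bond, which leaves a dimethylamide group. C9-C8 rises to a double bond and C8-C6 drops to a single bond, which leaves a vinyl group on the new stereocentre C6. At the transition state the reacting atoms form a ring of six atoms in a chair shape.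

From the structures alone, a forecaster expected the amino group on C3 to push electron density toward C4 and to support the carbonyl character that develops at C3. It reasoned that this donation should put the barrier well under that of a plain vinyl ether of the same kind. The forecaster thought the methoxymethyl group on C6 would neither help nor hinder in electronic terms. The forecaster judged the amide to be much more stable than the starting material, so it expected a strongly exothermic step with an early transition state. On timing, the forecaster argued that the push toward C4 should let C4-C6 change before O7-C9. The forecaster pictured a single stage through one transition state, and it expected no intermediate on the way.

Two conventions come before the numbers: the charges are IAO charges and the bond orders are of Wiberg's kind, in the IAO basis, and barriers are counted from the minimum at the reactant end of the path; unless something else is named they are given in electronic energy, in the gas phase, at B3LYP-D3(BJ)/def2-SVP. The path is followed from the reactant end, with attention on the distance between the two chain ends and on the allylic carbon-oxygen bond. In the calculation, 3% into the stretch of the path in which the bonds change, the electronic energy at B3LYP-D3(BJ)/def2-SVP in the gas phase stands at 8.1 kcal/mol above the minimum at the reactant end of the path; C4-C6 is 2.71 Å long (bond order 0.05), O7-C9 is 1.48 Å long (0.87). The next thing to locate is the top of the profile: the transition state comes at 40% of the stretch of the path in which the bonds change. The climb to it comes out as a barrier of 18.7 kcal/mol in electronic energy above the minimum at the reactant end of the path at B3LYP-D3(BJ)/def2-SVP in the gas phase. A single-point energy on the same geometry yields a barrier of 24.1 kcal/mol in electronic energy above the minimum at the reactant end of the path at ωB97M-V/def2-TZVP//B3LYP-D3(BJ)/def2-SVP in the gas phase. On the height, the blind forecast of 22.0 kcal/mol for the barrier in electronic energy above the minimum at the reactant end of the path at B3LYP-D3(BJ)/def2-SVP in the gas phase came out 3.3 kcal/mol too high. The blind forecast that the transition state would be early holds: judged by how far the bond changes have come, the transition state is early.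

How do the two sigma bonds share the path? For the new carbon-carbon bond, C4-C6 reaches half of its change at 54% of the stretch of the path in which the bonds change, and for the carbon-oxygen bond, O7-C9 reaches half of its change at 41% of that stretch. Now the sequence: the blind forecast that C4-C6 would change before O7-C9 along the path is one that the numbers lean against: they put O7-C9 ahead, though not by enough on every measure for a firm call. As to the number of stages, the forecast that the path would run in one stage holds: along the path the bonds change in one stage. What remains is the product end, where the same two bonds and the energy are read once again: 96% into the stretch of the path in which the bonds change, the electronic energy at B3LYP-D3(BJ)/def2-SVP in the gas phase stands at 13.6 kcal/mol below the minimum at the reactant end of the path; C4-C6 is 1.71 Å long (bond order 0.89), O7-C9 is 2.37 Å long (0.04).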